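`N#CC[N:1]=[N+:6]=[N-:2].C[C:8]#[C:7]C=O`

The ring to keep in view has five atoms: N1, N6 and N2 from the azide, C7 and C8 from the alkyne. The whole change, with labels on the reacting atoms, is `N#CC[N:1]=[N+:6]=[N-:2].C[C:8]#[C:7]C=O>>C[c:8]1[n:1](CC#N)[n:6][n:2][c:7]1C=O`.

One molecule is cyanomethyl azide, `N#CC[N:1]=[N+:6]=[N-:2]`. Its three nitrogens form a chain, drawn with a double bond from N1 to N6 and another from N6 to N2, with a formal plus charge on the central N6 and a formal minus charge on the terminal N2. N1 carries a methylene group, and that methylene carries the cyano group.

The other molecule is `C[C:8]#[C:7]C=O`, a four-carbon aldehyde with a triple bond between C8 and C7. C8 bears a methyl group and C7 bears the formyl group, so neither alkyne carbon has a hydrogen on it.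

Two bonds form in this step: N1-C8, between the substituted end of the azide chain and the methyl-bearing carbon, and N2-C7, between the terminal nitrogen and the formyl-bearing carbon. No bond breaks outright. N1-N6, N6-N2 and C8-C7 stay in place as ring bonds, and their order goes down from what the reactants show as drawn.

The product is the triazole `C[c:8]1[c:7](C=O)[n:2][n:6][n:1]1CC#N`. Going round its five-membered ring, the atoms run N1, N6, N2, C7, C8 and back to N1. The formal charges of the azide are gone. The cyanomethyl group stays on N1, with its cyano group intact, and the methyl group stays on C8, the next ring atom. The formyl group stays on C7, between C8 and N2. N6 and N2 carry no substituent.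

A card of this reaction's class is counted over 56 reactions that we have computed ourselves, each with a path that joins its two ends; each is, as drawn, a 1,3-dipolar cycloaddition of an azide to an alkyne; all of them pair an azide with an internal alkyne or ethyne. A barrier counts from the separated molecules; all energies are electronic, at ωB97M-V/def2-TZVP//B3LYP-D3(BJ)/def2-SVP in the gas phase. The card's barriers have a median of 20.0 kcal/mol; eight of ten lie between 15.1 kcal/mol and 21.6 kcal/mol. How far such an estimate carries, the members show: left out in turn and given the median of the others, they are missed by 2.0 kcal/mol on the mean; for 75% of them the estimate lies within two kcal/mol. Made without this reaction, the estimate is 20.0 kcal/mol. Computed for this reaction itself, the barrier is 18.0 kcal/mol. This barrier lies inside the span in which eight of ten of the card's barriers lie. The estimate came out 2.0 kcal/mol too high, a miss about as large as the card's mean error of 2.0 kcal/mol. At the saddle point, N1-C8: between 2.15 Å and 2.30 Å in eight of ten of the card's reactions, 2.23 Å by the card's estimate, 2.14 Å in the calculation; N2-C7: between 2.12 Å and 2.25 Å in eight of ten of the card's reactions, 2.16 Å by the card's estimate, 2.24 Å in the calculation. The saddle point is early, judged by how far the bond changes have come.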